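At the reactant end of the path, before any bond has started to change, the molecule is an amide whose nitrogen carries a silyl group, `C[C:5](=[O:7])[N:3](CC#N)[SiH3:6]`. The whole change, from this structure to the other end of the path, is drawn as `C[C:5](=[O:7])[N:3](CC#N)[SiH3:6]>>C/[C:5]([O:7][SiH3:6])=[N:3]\CC#N`. As drawn, from left to right, this step is a 1,3-shift of a silyl group from nitrogen to oxygen.

In the reactant, N3 has three neighbours and carries no hydrogen. One neighbour is the silicon atom Si6, which bears three hydrogens and no other group. The second is the carbonyl carbon C5, and the third is the methylene carbon of a cyanomethyl group. C5 in turn has three neighbours: N3, the doubly bonded oxygen O7 and a methyl group. O7 has C5 as its sole neighbour. Si6 and O7 share no bond in this structure; the chain that links them runs through N3 and C5, and these four atoms are the reacting centre of the step. The methyl group stands on C5, next to both N3 and O7, and the cyanomethyl group stands on N3, next to both Si6 and C5. The cyano group itself sits one carbon away from N3, and none of its bonds changes as drawn.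

Reading across the arrow, one bond forms and one breaks. Si6-O7 is the new bond, and Si6-N3 is lost. The two bonds of the chain that remain change their drawn order: N3-C5 rises to a double bond, and C5-O7 drops to a single bond. The silyl group thus ends on oxygen, and the carbon-nitrogen link of the amide has become an imine-type double bond. The product, `C/[C:5]([O:7][SiH3:6])=[N:3]\CC#N`, is a silyl imidate and an isomer of the reactant. In it, C5 still has three neighbours, the same three atoms and groups as in the reactant, while N3 has two, C5 and the methylene carbon. O7 now has two neighbours, C5 and Si6. Si6 has four neighbours at both ends of the path. Neither structure carries a formal charge.

At B3LYP-D3(BJ)/def2-SVP in the gas phase: electronic energies, counted from the minimum at the reactant end of the path; a bond's progress is the share made of its change in Wiberg bond order between the path's two ends. This step's barrier is 14.0 kcal/mol and its reaction energy +4.7 kcal/mol. The saddle point in numbers: Si6-O7 1.93 Å (bond order 0.46) and Si6-N3 2.04 Å (bond order 0.45). There the two forming and breaking bonds have come 54% of their way on the mean; in its class, 120 steps computed alike, the median is 51% and eight of ten lie between 48% and 55%: this step lies at the upper edge of that span, within a point of its end. Halved at the median of their reaction energies, +4.6 kcal/mol, these steps show a median of 49% at the saddle points of the less uphill half and of 52% in the other half: 3 points apart, the less uphill half the less far along, but step by step the tie is weak (a correlation of +0.49 between reaction energy and progress; under +0.50): in this class the two halves do not part clearly; this step is of the more uphill half. Beside two other classes computed alike, from the most downhill on, each with its median reaction energy and the median of how far the bonds have come at its saddle points: a Diels-Alder reaction, 3,898 steps: -35.0 kcal/mol, 35%; a 1,3-dipolar cycloaddition of a nitrone to an alkene, 399 steps: -20.2 kcal/mol, 39%; this step's class, 120 steps: +4.6 kcal/mol, 51%. In this step's class the bonds have come within 4 points of the class's median in eight of ten or more of the steps: so much to allow for on a next step of the class.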